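Two bonds have to form and one has to break in `C[O:5][C:3]Cl.c1ccc([SiH3:4])cc1>>C[O:5][C@@H:3](Cl)[SiH2:4]c1ccccc1`: C3-Si4 and C3-H4 form, and Si4-H4 breaks. As drawn, from left to right, this step is an insertion of a singlet carbene into the Si-H bond of a hydrosilane. In the drawing, C3 starts with two neighbours only, O5 and a chlorine. Si4 starts with a phenyl ring and three hydrogens, one of them H4. In the product, C3 carries O5, the chlorine, Si4 and the former H4, while Si4 keeps its phenyl ring and two hydrogens.

How high is the saddle point on this path, and how far does that number differ from one level to another? The saddle point and the minima on both sides were optimised at B3LYP-D3(BJ)/def2-SVP, and every other level is a single point on those structures. The level is B3LYP-D3(BJ)/def2-SVP in the gas phase, the energies are given in electronic energy and a barrier is counted from the complex of the two partners, unless something else is named.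

What does each other level do to the barrier? Start with the dispersion term. At B3LYP-D3(BJ)/def2-SVP, in electronic energy, the D3(BJ) dispersion term moves the barrier, counted from the complex of the two partners, by 0.9 kcal/mol: the two values count as about the same. Then comes a level with another basis set: with B3LYP-D3(BJ)/def2-SVP as the reference, B3LYP/6-31G(d)//B3LYP-D3(BJ)/def2-SVP moves the barrier, counted from the complex of the two partners, by no more than 0.9 kcal/mol, in electronic energy in the gas phase: the two values count as about the same (this shift includes the effect of dropping the dispersion correction). Two levels remain, each with another functional and another basis set. Take the first of them: with B3LYP-D3(BJ)/def2-SVP as the reference, M06-2X/6-311+G(d,p)//B3LYP-D3(BJ)/def2-SVP gives a barrier, counted from the complex of the two partners, that is 1.6 kcal/mol higher, in electronic energy in the gas phase. And the second: with B3LYP-D3(BJ)/def2-SVP as the reference, PBE0-D3(BJ)/def2-TZVP//B3LYP-D3(BJ)/def2-SVP gives a barrier, counted from the complex of the two partners, that is 5.7 kcal/mol lower, in electronic energy in the gas phase.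

That leaves the barriers themselves, taken in the same order. The geometry's own level comes out with a 12.2 kcal/mol barrier at B3LYP-D3(BJ)/def2-SVP in the gas phase, in electronic energy, above the complex of the two partners. Leaving the dispersion term out gives an 11.3 kcal/mol barrier at B3LYP/def2-SVP//B3LYP-D3(BJ)/def2-SVP in the gas phase, in electronic energy, above the complex of the two partners. The level with the other basis set gives an 11.3 kcal/mol barrier at B3LYP/6-31G(d)//B3LYP-D3(BJ)/def2-SVP in the gas phase, in electronic energy, above the complex of the two partners. The calculation then shows a 13.8 kcal/mol barrier at M06-2X/6-311+G(d,p)//B3LYP-D3(BJ)/def2-SVP in the gas phase, in electronic energy, above the complex of the two partners. The last level in the row has a 6.5 kcal/mol barrier at PBE0-D3(BJ)/def2-TZVP//B3LYP-D3(BJ)/def2-SVP in the gas phase, in electronic energy, above the complex of the two partners.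

How far apart in energy do the two ends of the path lie? The geometry's own level yields a reaction energy of -55.2 kcal/mol at B3LYP-D3(BJ)/def2-SVP in the gas phase, in electronic energy, between the minima at the two ends of the path. With the dispersion term left out, the figure is a reaction energy of -56.3 kcal/mol at B3LYP/def2-SVP//B3LYP-D3(BJ)/def2-SVP in the gas phase, in electronic energy, between the minima at the two ends of the path. The other basis set comes with a reaction energy of -55.6 kcal/mol at B3LYP/6-31G(d)//B3LYP-D3(BJ)/def2-SVP in the gas phase, in electronic energy, between the minima at the two ends of the path. Next in the row stands a reaction energy of -55.7 kcal/mol at M06-2X/6-311+G(d,p)//B3LYP-D3(BJ)/def2-SVP in the gas phase, in electronic energy, between the minima at the two ends of the path. The row closes with a reaction energy of -58.4 kcal/mol at PBE0-D3(BJ)/def2-TZVP//B3LYP-D3(BJ)/def2-SVP in the gas phase, in electronic energy, between the minima at the two ends of the path.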